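The starting structure `C[C:1](=O)/[N+:7]([O-:9])=[N:8]\O` carries an acetyl group whose carbonyl carbon, C1, is bonded to N7. N7 bears the formal positive charge and two further neighbours: the oxide oxygen O9, with the formal negative charge, and N8, to which it is drawn with a double bond. N8 carries a hydroxyl group.

Which bonds must change? On both paths C1-N7 breaks, and the acetyl group moves to a neighbour of N7. On path 1 the bond N8-C1 forms, giving `C[C:1](=O)[N:8](O)[N:7]=[O:9]`, where the drawing has a nitroso group on an amide nitrogen. On path 2 the bond C1-O9 forms, giving `C[C:1](=O)[O:9]/[N:7]=[N:8]/O`, an acetoxy group on a nitrogen-nitrogen double bond. At either transition state C1, N7 and the accepting atom form a ring of three atoms.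

What would one expect from the structures alone? The forecaster reasoned that the oxide oxygen, carrying the negative charge next to the carbonyl carbon, should be the best nucleophile in the molecule. It reasoned that moving the acetyl group there would cancel the charge separation and leave the nitrogen-nitrogen double bond in place. The lone pair of the hydroxyl-bearing nitrogen was mistakenly thought to be tied up by its double bond and by the neighbouring hydroxyl oxygen (the pair lies in the plane, outside the π system, though that oxygen does weaken it by induction), so the forecaster judged it the poorer nucleophile. Migration to that nitrogen would also have to shift the double bond toward the oxide oxygen. The forecaster expected that path 2 would have the lower barrier, by a clear margin.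

For what comes next, energies are given in electronic energy at ωB97M-V/def2-TZVP//B3LYP-D3(BJ)/def2-SVP in the gas phase, unless something else is named, and a barrier is counted from the minimum at the reactant end of the path. On the ranking of the two paths, the blind forecast that path 2 would have the lower barrier holds: the barrier in electronic energy above the minimum at the reactant end of the path at ωB97M-V/def2-TZVP//B3LYP-D3(BJ)/def2-SVP in the gas phase on path 1, 42.2 kcal/mol, is higher than that on path 2, 20.3 kcal/mol. As to the size of the margin, the blind forecast of 8.0 kcal/mol for the gap by which path 2 would lie below the other, both barriers taken in electronic energy above the minimum at the reactant end of the path at ωB97M-V/def2-TZVP//B3LYP-D3(BJ)/def2-SVP in the gas phase, came out 13.9 kcal/mol too small.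

How do the two barriers stand side by side? In the calculation, the barrier in electronic energy above the minimum at the reactant end of the path at ωB97M-V/def2-TZVP//B3LYP-D3(BJ)/def2-SVP in the gas phase of path 2 lies 21.9 kcal/mol below that of path 1. By that measure path 2 is favoured over path 1, of the paths computed.

What does the saddle point of path 1 look like? The optimised structure has 2.24 Å for N8-C1 and 2.06 Å for C1-N7 at the transition state of path 1. To speak of how far these bonds have come, bond orders are Wiberg bond orders in the IAO basis, at B3LYP-D3(BJ)/def2-SVP. On that scale the two forming and breaking bonds have made 45% of their change in bond order on average at the transition state of path 1, and at the transition state of path 1, N8-C1 is less advanced than C1-N7. Its place along the path: the transition state of path 1 is central.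

And the saddle point of path 2? There the acetyl carbon is found with 1.84 Å for C1-O9 and 1.73 Å for C1-N7 at the transition state of path 2. For the bond orders, the two forming and breaking bonds have made 35% of their change in bond order on average, and the transition state of path 2 is early.

How evenly do the bond changes share the work on each path? The computed index says that the synchronicity at the transition state of path 1, 0.48, is smaller than that at the transition state of path 2, 0.89.

Where do the two paths end? For the products, the reaction energy in electronic energy between the minima at the two ends of the path at ωB97M-V/def2-TZVP//B3LYP-D3(BJ)/def2-SVP in the gas phase on path 1, -5.8 kcal/mol, is higher than that on path 2, -24.4 kcal/mol.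

And the distance of the breaking bond at the two transition states?

In this pair the lower barrier in electronic energy above the minimum at the reactant end of the path at ωB97M-V/def2-TZVP//B3LYP-D3(BJ)/def2-SVP in the gas phase goes with the shorter C1-N7 distance at the transition state.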